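I start with the ring of atoms in which the bonds change, reading it off this drawing: `C/[CH:9]=[CH:3]\[CH:8]=[CH2:6].COC(OC)[CH:7]=[O:4]>>COC(OC)[C@H:7]1[C@H:9](C)[CH:3]=[CH:8][CH2:6][O:4]1`. At the saddle point that ring has six atoms: C9, C3, C8 and C6 from the diene, C7 and O4 from the aldehyde group. The step drawn here, read from left to right, is a hetero-Diels-Alder reaction of a diene with a heterodienophile. Two bonds form. C9-C7 closes between the methyl-bearing end of the diene and the aldehyde carbon, and C6-O4 closes between the methylene end of the diene and the aldehyde oxygen. C7-O4 drops to a single bond, C9-C3 and C8-C6 drop to single bonds, and C3-C8 gains double-bond character. The product carries a six-membered ring with one oxygen in it, with the methyl group on C9 and the dimethoxymethyl group on C7. The transition state is endo, with the dimethoxymethyl group as the reference group.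

The saddle point and the minima on both sides were optimised at B3LYP-D3(BJ)/def2-SVP, and each further level here is a single point on those structures. What does it cost to bring the two molecules to that saddle point, and what comes back once the ring is closed? How far does each answer differ from level to level?

The level is B3LYP-D3(BJ)/def2-SVP in the gas phase, the energies are given in electronic energy and a barrier is counted from the separated molecules, unless something else is named. The calculation finds a barrier that comes to 21.0 kcal/mol in electronic energy above the separated molecules at B3LYP-D3(BJ)/def2-SVP in the gas phase. For the whole step it has a reaction energy of -30.5 kcal/mol in electronic energy between the separate, relaxed molecules of the two sides at B3LYP-D3(BJ)/def2-SVP in the gas phase.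

What do these two numbers become with the basis set kept and the method changed? That single point brings a barrier that comes to 19.0 kcal/mol in electronic energy above the separated molecules at PBE0-D3(BJ)/def2-SVP//B3LYP-D3(BJ)/def2-SVP in the gas phase. For the whole step there is a reaction energy of -38.8 kcal/mol in electronic energy between the separate, relaxed molecules of the two sides at PBE0-D3(BJ)/def2-SVP//B3LYP-D3(BJ)/def2-SVP in the gas phase. Set against B3LYP-D3(BJ)/def2-SVP, PBE0-D3(BJ)/def2-SVP//B3LYP-D3(BJ)/def2-SVP lowers the barrier, counted from the separated molecules, by 2.0 kcal/mol; both barriers are in electronic energy in the gas phase.

Two levels remain, and they share one basis set. Which numbers appear once the basis set changes as well? The first of the pair brings a barrier that comes to 26.1 kcal/mol in electronic energy above the separated molecules at M06-2X/def2-TZVP//B3LYP-D3(BJ)/def2-SVP in the gas phase. For the whole step it has a reaction energy of -31.3 kcal/mol in electronic energy between the separate, relaxed molecules of the two sides at M06-2X/def2-TZVP//B3LYP-D3(BJ)/def2-SVP in the gas phase. Set against B3LYP-D3(BJ)/def2-SVP, M06-2X/def2-TZVP//B3LYP-D3(BJ)/def2-SVP raises the barrier, counted from the separated molecules, by 5.1 kcal/mol; both barriers are in electronic energy in the gas phase.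

The second of the pair brings a barrier that comes to 26.0 kcal/mol in electronic energy above the separated molecules at ωB97M-V/def2-TZVP//B3LYP-D3(BJ)/def2-SVP in the gas phase. For the whole step it has a reaction energy of -31.1 kcal/mol in electronic energy between the separate, relaxed molecules of the two sides at ωB97M-V/def2-TZVP//B3LYP-D3(BJ)/def2-SVP in the gas phase. Set against B3LYP-D3(BJ)/def2-SVP, ωB97M-V/def2-TZVP//B3LYP-D3(BJ)/def2-SVP raises the barrier, counted from the separated molecules, by 5.0 kcal/mol; both barriers are in electronic energy in the gas phase.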